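The ring to hold in mind is the one the reacting atoms form at the saddle point of `CC(=O)N[c:3]1o[cH:6][cH:7][cH:4]1.c1coc(C[CH:2]=[O:1])c1>>CC(=O)N[C@@:3]12O[C@@H:6]([CH:7]=[CH:4]1)[C@H:2](Cc1ccco1)[O:1]2`: six atoms, running C3, C4, C7, C6, C2, O1 and back to C3, and the transition state is exo. Reading the left side: C3 and C6 are the two carbons bonded to the oxygen of the five-membered ring, C3 carries the acetylamino group, and C4 and C7 lie between them. The partner is an aldehyde: C2 is the carbonyl carbon, O1 its oxygen, and a methylene links C2 to another five-membered oxygen ring, which stays as drawn on both sides.

Two bonds form. C6-C2 forms, and C3-O1 forms. C2-O1 drops to a single bond. C7-C4 rises to a double bond. C6-C7 drops to a single bond, and C4-C3 drops to a single bond as well. On the right, C3 holds the nitrogen and two oxygens, and the old ring oxygen bridges C3 and C6.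

The step drawn here, read from left to right, is a hetero-Diels-Alder reaction of a diene with a heterodienophile.

The saddle point and the minima on both sides were optimised at B3LYP-D3(BJ)/def2-SVP, and every other level here is a single point on those geometries. How high is the saddle point above the two molecules? Where does the product side lie? And what do the same structures give at other levels, with one change at a time?

Unless something else is named, barriers are counted from the separated molecules and given in electronic energy, in the gas phase, at B3LYP-D3(BJ)/def2-SVP. The calculation gives a 15.1 kcal/mol barrier at B3LYP-D3(BJ)/def2-SVP in the gas phase, in electronic energy, above the separated molecules. The two sides of the step are separated by a 1.4 kcal/mol reaction energy at B3LYP-D3(BJ)/def2-SVP in the gas phase, in electronic energy, between the separate, relaxed molecules of the two sides.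

Now the dispersion term: how high is the barrier on these structures with that term left off, basis set unchanged? That single point returns a 22.3 kcal/mol barrier at B3LYP/def2-SVP//B3LYP-D3(BJ)/def2-SVP in the gas phase, in electronic energy, above the separated molecules. For the two sides of the step it has an 8.5 kcal/mol reaction energy at B3LYP/def2-SVP//B3LYP-D3(BJ)/def2-SVP in the gas phase, in electronic energy, between the separate, relaxed molecules of the two sides. At B3LYP-D3(BJ)/def2-SVP, in electronic energy, the D3(BJ) dispersion term lowers the barrier, counted from the separated molecules, by 7.2 kcal/mol.

Next the basis set. What do the same structures give with the dispersion term kept on and the basis set exchanged? This single point returns a 13.6 kcal/mol barrier at B3LYP-D3(BJ)/6-31G(d)//B3LYP-D3(BJ)/def2-SVP in the gas phase, in electronic energy, above the separated molecules. For the two sides of the step it has a -0.9 kcal/mol reaction energy at B3LYP-D3(BJ)/6-31G(d)//B3LYP-D3(BJ)/def2-SVP in the gas phase, in electronic energy, between the separate, relaxed molecules of the two sides. Going from B3LYP-D3(BJ)/def2-SVP to B3LYP-D3(BJ)/6-31G(d)//B3LYP-D3(BJ)/def2-SVP, in electronic energy in the gas phase, lowers the barrier, counted from the separated molecules, by 1.5 kcal/mol.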